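The forecaster thought first of the five-membered ring on the left of the arrow. The step is drawn as `Fc1cccc([C:8]2=[C:10](F)[C:3](=[O:5])[C:6](=[O:1])[O:9]2)c1>>[O+:1]#[C-:6].Fc1cccc([C:8](=[O:9])[C:10](F)=[C:3]=[O:5])c1`. As drawn, from left to right, this step is a loss of carbon monoxide from a furan-2,3-dione to an alpha-oxoketene.

The ring holds O9, C6, C3, C10 and C8. C6 carries O1 and C3 carries O5, while the fluorine stands on C10 and the fluorophenyl group on C8. Two bonds break, O9-C6 and C6-C3, and C6 leaves with O1 as carbon monoxide. O9-C8 rises to a double bond, C3-C10 rises to a double bond, C6-O1 rises to a triple bond and C10-C8 drops to a single bond.

What barrier and what saddle point should such a step have? The forecaster reasoned that a ring of this kind would need heating to give up carbon monoxide, and that this pointed to its figure for the barrier. The forecaster judged that the fluorine on C10 would raise the barrier a little. It expected the fluorophenyl group on C8 to help mildly. The forecaster reasoned that C6-C3 was the weaker bond and that it should stretch far at the saddle point because its breaking would build the ketene directly. The forecaster thought that O9-C6 would keep some double-bond character from its oxygen and that it should be only moderately elongated. The forecaster concluded that much of the ring opening would be done at the saddle point and that the carbon monoxide fragment would still be attached in part. It judged that this would make the transition state central.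

How long are the two breaking bonds at the saddle point? In the calculation the ring oxygen's link to C6 runs from O9-C6 measuring 1.39 Å at the reactant end of the path to O9-C6 measuring 2.24 Å at the transition state. The forecast of 1.75 Å for O9-C6 was 0.49 Å too short.

The link between the two carbonyl carbons comes next. The optimised structures have C6-C3 measuring 1.55 Å at the reactant end of the path and C6-C3 measuring 2.24 Å at the transition state. On that distance, the forecast of 2.20 Å for C6-C3 was 0.04 Å too short, which counts as a hit.

How far have the bonds come at that point? To follow them beyond distance, by bond order is meant the Wiberg bond order in the IAO basis, by charge the IAO charge, at B3LYP-D3(BJ)/def2-SVP. The saddle point has an O9-C6 bond order of 0.15 at the transition state beside a C6-C3 bond order of 0.24. The bonds that stay in the ketene part show an O9-C8 bond order of 1.63, a C10-C8 bond order of 1.13 and a C3-C10 bond order of 1.44. The two carbon-oxygen bonds of the old carbonyl groups stand at a C6-O1 bond order of 2.45 and a C3-O5 bond order of 2.03. Against the whole path, O9-C6 stands at 86% of its change in bond order, and C6-C3 stands at 72% of its change in bond order. The two breaking bonds have made 79% of their change in bond order on average. Turning to the look of the saddle point, the blind forecast that the transition state would be central does not hold: this is a late transition state. Along the path the bonds change in one stage, and along the path O9-C6 changes before C6-C3.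

What happens to the charges on the three atoms of the breaking bonds? The departing carbon has a charge of 0.47 e on C6 at the reactant end of the path and a charge of 0.23 e on C6 at the transition state. The ring oxygen goes with a charge of -0.32 e on O9 at the reactant end of the path and a charge of -0.42 e on O9 at the transition state. The ketene carbon comes with a charge of 0.27 e on C3 at the reactant end of the path and a charge of 0.42 e on C3 at the transition state.

What does the step cost in energy? The level is ωB97M-V/def2-TZVP//B3LYP-D3(BJ)/def2-SVP in the gas phase, the energies are given in electronic energy and a barrier is counted from the reactant at its lowest located minimum, unless something else is named. Between the two sides the calculation places a reaction energy of 23.2 kcal/mol in electronic energy between the separate, relaxed molecules of the two sides at ωB97M-V/def2-TZVP//B3LYP-D3(BJ)/def2-SVP in the gas phase.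

Two continuum media come next. Going from the gas phase to a conductor-like polarizable continuum model of toluene at B3LYP-D3(BJ)/def2-SVP, in electronic energy, raises the barrier, counted from the reactant at its lowest located minimum, by 1.7 kcal/mol. Going from the gas phase to a conductor-like polarizable continuum model of acetonitrile at B3LYP-D3(BJ)/def2-SVP, in electronic energy, raises the barrier, counted from the reactant at its lowest located minimum, by 3.2 kcal/mol.

That leaves the height of the barrier itself. Computed across the methods, the barrier in electronic energy above the reactant at its lowest located minimum in the gas phase, always with the saddle point and the minima on both sides as optimised at B3LYP-D3(BJ)/def2-SVP, comes to 35.8 kcal/mol at B3LYP-D3(BJ)/def2-SVP, 34.5 kcal/mol at B3LYP/6-31G(d), 31.9 kcal/mol at B3LYP-D3(BJ)/def2-TZVP, 40.9 kcal/mol at PBE0-D3(BJ)/def2-TZVP and 33.2 kcal/mol at ωB97M-V/def2-TZVP. The blind forecast of 33.0 kcal/mol for the barrier in electronic energy above the reactant at its lowest located minimum at ωB97M-V/def2-TZVP//B3LYP-D3(BJ)/def2-SVP in the gas phase was 0.2 kcal/mol too low, which counts as a hit.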